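`C[C:2](C)=[C:8]=O.CC(=O)[C:1]#[CH:7]`

Which bonds among C1, C2, C7 and C8 have to be made, and which have to give way, in `C[C:2](C)=[C:8]=O.CC(=O)[C:1]#[CH:7]>>CC(=O)[C:1]1=[CH:7][C:8](=O)[C:2]1(C)C`? The step drawn here, read from left to right, is a [2+2] cycloaddition of a ketene with an alkyne to a cyclobutenone.

Let's read it off together, one molecule at a time. What is `C[C:2](C)=[C:8]=O`? It is the ketene. C8 is the carbon between the oxygen and C2, with a double bond on each side, and C2 carries two methyl groups and bears no hydrogen. What is `[CH:7]#[C:1]C(C)=O`? It is the alkyne. C1 and C7 are joined by a triple bond, C7 is the chain end with its one hydrogen, and C1 carries an acetyl group.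

Now look at where the new connections run. C2-C1 forms, and C8-C7 forms. You can see the pairing in the labels: the dimethyl carbon of the ketene goes to the acetyl-bearing carbon of the alkyne, and the carbon that holds the oxygen goes to the hydrogen-bearing end. How many bonds form? Two. Does any atom leave? No: all the atoms of both molecules stand in the one product. What happens to the multiple bonds you started with? C2-C8 drops to a single bond, and C7-C1 drops to a double bond.

And what is new in the product? A four-membered ring of C1, C7, C8 and C2, in which C2 holds the two methyl groups, C8 is a ring carbonyl carbon, and the acetyl group stands on the alkene carbon C1.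

Barriers from the separated molecules, in electronic energy, in the gas phase, on geometries optimised at B3LYP-D3(BJ)/def2-SVP. Between B3LYP-D3(BJ)/def2-SVP and ωB97M-V/def2-TZVP this step's barrier moves by +7.3 kcal/mol: from 17.0 kcal/mol to 24.3 kcal/mol. Its class, 51 steps computed alike, has a median of +6.7 kcal/mol for that change, with eight of ten from +5.7 kcal/mol to +7.8 kcal/mol: this step lies inside that span. A next step of this class computed alike: its barrier at B3LYP-D3(BJ)/def2-SVP plus the class's median, give or take 1.1 kcal/mol, is what to expect at ωB97M-V/def2-TZVP: it held in eight of ten or more of these steps. For this step the sum is 23.7 kcal/mol and the barrier at ωB97M-V/def2-TZVP 24.3 kcal/mol: 0.6 kcal/mol apart, within the allowance; taken as it is, the barrier at B3LYP-D3(BJ)/def2-SVP misses that at ωB97M-V/def2-TZVP by 7.3 kcal/mol; this step is itself among the 51 steps counted.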